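`C=C[N:2]=[N+:6]=[N-:7].c1coc(C[C:5]#[CH:9])n1`

Both cases start from the same azide, `C=C[N:2]=[N+:6]=[N-:7]`, in which N2 carries the vinyl group and N7 is the terminal nitrogen. Its partner is a terminal alkyne: C9 bears hydrogen and C5 bears a methylene. In one member that methylene holds an oxazol-2-yl ring, `c1coc(C[C:5]#[CH:9])n1`, and in the other a trifluoromethoxy group, `FC(F)(F)OC[C:5]#[CH:9]`. The two reactions as drawn are `C=C[N:2]=[N+:6]=[N-:7].c1coc(C[C:5]#[CH:9])n1>>C=C[n:2]1[n:6][n:7][c:5](Cc2ncco2)[cH:9]1` and `C=C[N:2]=[N+:6]=[N-:7].FC(F)(F)OC[C:5]#[CH:9]>>C=C[n:2]1[n:6][n:7][c:5](COC(F)(F)F)[cH:9]1`. Two bonds form in each, N2-C9 and N7-C5. Each drawn product holds a five-membered ring of three nitrogens and two carbons. The changed group sits on no atom that gains a bond: the methylene stands between it and C5.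

The forecaster reasoned that each group would act through the saturated carbon by induction. It expected an electron-withdrawing group in that position to make the approach of the azide slightly easier. The forecaster judged the trifluoromethoxy group to be the stronger inductive acceptor of the two. It also thought, mistakenly, that the oxazol-2-yl ring would offset part of its withdrawal by aromatic donation: in fact the saturated methylene keeps the ring out of conjugation with the alkyne. The forecaster concluded that the oxazol-2-yl member would sit above the trifluoromethoxy member in barrier. With a methylene in between, the gap was expected to lie just past the point at which the two would be called equal.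

Unless the sentence names something else, read every energy as electronic energy at ωB97M-V/def2-TZVP on geometries from B3LYP-D3(BJ)/def2-SVP in the gas phase and every barrier as measured from the separated molecules. As to the direction, the blind forecast that the trifluoromethoxy member would have the lower barrier holds: the barrier in electronic energy above the separated molecules at ωB97M-V/def2-TZVP//B3LYP-D3(BJ)/def2-SVP in the gas phase for the trifluoromethoxy member, 18.4 kcal/mol, is lower than that for the oxazol-2-yl member, 20.1 kcal/mol. The blind forecast of 1.2 kcal/mol for the gap by which the trifluoromethoxy member would lie below the other, both barriers taken in electronic energy above the separated molecules at ωB97M-V/def2-TZVP//B3LYP-D3(BJ)/def2-SVP in the gas phase, came out 0.5 kcal/mol too small, which counts as a hit. In the calculation, the barrier in electronic energy above the separated molecules at ωB97M-V/def2-TZVP//B3LYP-D3(BJ)/def2-SVP in the gas phase of the oxazol-2-yl member lies 1.7 kcal/mol above that of the trifluoromethoxy member.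

The transition states come next, and bond orders are Wiberg bond orders in the IAO basis and charges are IAO charges, at B3LYP-D3(BJ)/def2-SVP. The methylene that carries the changed group is bonded to C5, and N7-C5 is the new bond at that carbon. Its partner, N2-C9, is the new bond at the terminal carbon C9. Read bond by bond, N7-C5 and N2-C9 are about equally far along at the transition state of the oxazol-2-yl member. N2-C9 and N7-C5 are about equally far along at the transition state of the trifluoromethoxy member. As for the position along the path, the transition state is early in both members. Across the remaining measures, the two members are about the same in the share of its change in bond order that N2-C9 has made, the share of its change in bond order that N7-C5 has made, the charge on N2, the charge on N7 and the charge on C9, all at the transition state. At the atom bonded to the methylene, the charge on C5 at the transition state of the trifluoromethoxy member, -0.06 e, is more negative than that at the transition state of the oxazol-2-yl member, -0.03 e.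

The path ends at the products `C=Cn1cc(Cc2ncco2)nn1` and `C=Cn1cc(COC(F)(F)F)nn1`, and the reaction energy in electronic energy between the separate, relaxed molecules of the two sides at ωB97M-V/def2-TZVP//B3LYP-D3(BJ)/def2-SVP in the gas phase for the trifluoromethoxy member, -74.7 kcal/mol, and that for the oxazol-2-yl member, -75.2 kcal/mol, are about the same. For comparison, the barrier in electronic energy above the separated molecules at B3LYP-D3(BJ)/def2-SVP in the gas phase for the trifluoromethoxy member, 12.2 kcal/mol, is lower than that for the oxazol-2-yl member, 13.8 kcal/mol.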